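Which bonds have to be made and which broken in `O=c1o[cH:1][cH:6][cH:7][c:8]1C(F)(F)F.CS[C:2]#[CH:4]>>CS[C:2]1=[CH:4][C@:8]2(C(F)(F)F)C(=O)O[C@H:1]1[CH:6]=[CH:7]2`?

As drawn, from left to right, this step is a Diels-Alder reaction of a 2-pyrone with an alkyne.

Two bonds form: C8-C4 and C1-C2. No bond breaks outright as drawn. Each new bond joins a ring carbon of the pyrone to a carbon of the alkyne.

Take the pyrone, `O=c1o[cH:1][cH:6][cH:7][c:8]1C(F)(F)F`: a six-membered ring of five carbons and one oxygen. Going round from the ring oxygen, you meet C1, C6, C7 and C8 in sequence, and the carbonyl carbon stands between C8 and the ring oxygen. C1, C6 and C7 carry one hydrogen each. C8 carries the trifluoromethyl group. The alkyne, `[CH:4]#[C:2]SC`, has a triple bond between C4 and C2. C2 carries a sulfur atom with a methyl group on it, and C4 carries a hydrogen.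

Now the other side, the product `CS[C:2]1=[CH:4][C@@:8]2(C(F)(F)F)[CH:7]=[CH:6][C@@H:1]1OC2=O`. C4-C2 drops to a double bond. In the drawn pyrone ring, the double bonds lie at C6-C1 and C8-C7. C6-C1 drops to a single bond, as does C8-C7, and C7-C6 rises to a double bond. C1 has four neighbours in the product: the ring oxygen, C2, C6 and a hydrogen. C8 has four carbon neighbours: C4, C7, the carbonyl carbon and the carbon of the trifluoromethyl group. Three bridges of two atoms each join C1 and C8: C2 with C4, C6 with C7, and the ring oxygen with the carbonyl carbon.

Each reaction energy is taken between the separate, relaxed molecules of the two sides; only the level of the energy changes: the geometries are those of B3LYP-D3(BJ)/def2-SVP; the energies are electronic, in the gas phase.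

From B3LYP/def2-SVP to B3LYP-D3(BJ)/def2-SVP this step's reaction energy goes from -31.3 kcal/mol to -40.8 kcal/mol: a shift of -9.5 kcal/mol.

For this class (389 counted steps), the median shift is -9.0 kcal/mol, with eight of ten between -10.6 kcal/mol and -7.8 kcal/mol; among those counted, this step lies inside that span.

Given a further step of the class, its reaction energy at B3LYP/def2-SVP less 9.0 kcal/mol stands for the one at B3LYP-D3(BJ)/def2-SVP, give or take 1.6 kcal/mol, as far as that span reaches from the median; it is the shift's spread that the margin measures: how near either level comes to the true value is another matter.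

On this step: -31.3 kcal/mol less 9.0 kcal/mol gives -40.3 kcal/mol; the calculation at B3LYP-D3(BJ)/def2-SVP has -40.8 kcal/mol; 0.5 kcal/mol apart, inside the margin.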